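What exactly is on the page? The step as drawn: `C1[N:1](CCN(c2ccccc2)[C@H]1C)[C@@H]1[C@H](CCCC1)O.C[CH2:8][Br:4]>>C[C@H]1C[N@@+:1]([C@H]2CCCC[C@@H]2O)([CH2:8]C)CCN1c1ccccc1.[Br-:4]`. The substrate's ring holds two nitrogens. N1 carries two ring methylene carbons and a cyclohexane carbon, and the neighbouring carbon of that cyclohexane bears a hydroxy group. The other ring nitrogen bears the phenyl group and is bonded to the ring carbon with the methyl group. In the bromoethane, C8 carries a methyl group and Br4. Between the two sides of the arrow, N1-C8 forms and C8-Br4 breaks; in the product N1 carries a positive formal charge, with bromide beside it.

The change drawn is an SN2 attack on an alkyl halide by a tertiary amine.

What does the drawing leave open? How high does the barrier lie, and what does that one word mean: which kind of energy, counted from where? Neither can be answered until a convention is named. To have one number to begin with, barriers count from the separated molecules, in gas-phase electronic energy, where nothing else is named. Both energies and geometries were computed with a neural network potential named OrbMol v2. The step then has a barrier that comes to 22.7 kcal/mol above the isolated molecules, in electronic energy. The path was followed from a single initial conformer.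

What becomes of that number once vibrations enter? The treatment of low modes after Grimme gives each vibration an entropy between that of a harmonic oscillator and that of a free rotor, closer to the rotor the softer the vibration, while zero-point energy and enthalpy stay harmonic. In free energy (Grimme's treatment of low modes, 298 K, 1 atm), the barrier counted from the separate molecules lies 14.9 kcal/mol above its value in electronic energy. The step now has a barrier that comes to 37.6 kcal/mol above the separated molecules, in free energy.

One question remains. With two partners, does the count begin at the molecules apart, or at the two partners held together? The same saddle point has a barrier that comes to 28.7 kcal/mol above the two partners' complex, in electronic energy. Put as a gap between the two zeros, the electronic barrier is 6.0 kcal/mol higher from the partners' complex than from the separated molecules. And the free-energy count from that second zero? The step has a barrier that comes to 30.9 kcal/mol above the partners' complex, in free energy. The potential was trained to match ωB97M-V/def2-TZVPD.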